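Here is the step for today: `C[C:1](=O)[N:4](C)/[CH:6]=[N:5]/C1CCC1>>C[C:1](=O)[N:5](C1CCC1)/[CH:6]=[N:4]/C`. The step drawn here, read from left to right, is a 1,3-shift of an acyl group between the two nitrogens of an amidine. Which bonds have to be made and broken? C1-N5 forms and C1-N4 breaks, so one bond forms, one breaks, and both of them end on C1. What happens to the bonds between the two nitrogens and C6? N4-C6 rises to a double bond, and C6-N5 drops to a single bond.

Now, what sits at these atoms in the reactant? C1 is the carbonyl carbon of an acetyl group: it bears a methyl group and a doubly bonded oxygen, and its third bond goes to N4. N4 has three single bonds, to C1, to a methyl group and to C6. C6 carries one hydrogen and stands between the two nitrogens. N5 is the doubly bonded nitrogen, and it also bears a cyclobutyl group, a four-membered carbon ring attached through one of its carbons.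

How do the reacting atoms connect? C1, N4, C6 and N5 form a chain of four atoms, and the new bond joins the two ends of that chain. Which groups stay where they are? The methyl group stays on N4, the cyclobutyl group on N5, the hydrogen on C6, and the methyl group and the oxygen on C1.

And what is new in the product? N5 now bears the acetyl group beside its cyclobutyl group, and N4, with its methyl group, is now the doubly bonded nitrogen.

Counted from the reactant at its lowest located minimum; in this class one molecule passes through the saddle point; all at B3LYP-D3(BJ)/def2-SVP in the gas phase, the geometries and harmonic frequencies too. Vibrations keep half a quantum each even at absolute zero: the zero-point energy; its change on the way to the saddle point goes into the barrier. A correction of -1.8 kcal/mol leads from 40.3 kcal/mol in electronic energy to 38.5 kcal/mol with zero-point energy. Over 59 counted reactions of the class: a median of -1.7 kcal/mol, -2.0 kcal/mol to -1.4 kcal/mol for four in five. Taking 1.7 kcal/mol off the electronic barrier of each of these reactions gave the one with zero-point energy to within 0.3 kcal/mol in at least four cases in five: the margin to keep. For this reaction the median correction gives 38.6 kcal/mol, the computed barrier 38.5 kcal/mol: a gap of 0.1 kcal/mol, inside the margin.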